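The bonds to be made and broken stand in `Fc1c(F)c(F)c(CC[S@@H+:7][SiH2-:2])c(F)c1F>>Fc1c(F)c(F)c(CC[S:7][SiH3:2])c(F)c1F`: Si2-H7 forms and S7-H7 breaks. H7 travels from sulfur to silicon, S7 and Si2 stay bonded to each other, and the two-carbon chain and the ring with its five fluorines are drawn alike on both sides. S7 carries a formal positive charge and Si2 a formal negative charge on the left; on the right both are neutral.

As drawn, from left to right, this step is a shift of a hydrogen from sulfur to silicon in the Lewis adduct of a silylene with a single thiol molecule, the second half of the insertion into the S-H bond, computed in the gas phase.

How high is the climb for H7? The question opens others: which kind of energy is meant, which level of theory, which medium? For a start, unless something else is named, an energy here is an electronic energy at ωB97M-V/def2-TZVP on geometries from B3LYP-D3(BJ)/def2-SVP in the gas phase and a barrier is counted from the reactant at its lowest located minimum. The calculation places this shift at a barrier of 18.8 kcal/mol in electronic energy above the reactant at its lowest located minimum at ωB97M-V/def2-TZVP//B3LYP-D3(BJ)/def2-SVP in the gas phase.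

What becomes of that number once the vibrations of the structures enter? With zero-point energy included, the step has a barrier of 16.2 kcal/mol in electronic energy with zero-point energy above the reactant at its lowest located minimum at ωB97M-V/def2-TZVP//B3LYP-D3(BJ)/def2-SVP in the gas phase. The enthalpy of activation is the enthalpy of the saddle point minus the enthalpy of the reactant. For this step the enthalpy stands at a barrier of 16.2 kcal/mol in enthalpy above the reactant at its lowest located minimum at ωB97M-V/def2-TZVP//B3LYP-D3(BJ)/def2-SVP in the gas phase.

And the free energy? The harmonic treatment arrives at a barrier of 15.6 kcal/mol in free energy (harmonic, 1 atm) above the reactant at its lowest located minimum at ωB97M-V/def2-TZVP//B3LYP-D3(BJ)/def2-SVP in the gas phase. On the other standard state, the same treatment comes to a barrier of 15.6 kcal/mol in free energy (harmonic, 1 M) above the reactant at its lowest located minimum at ωB97M-V/def2-TZVP//B3LYP-D3(BJ)/def2-SVP in the gas phase. With the low modes handled differently, the step shows a barrier of 16.0 kcal/mol in free energy (low modes after Grimme, 1 atm) above the reactant at its lowest located minimum at ωB97M-V/def2-TZVP//B3LYP-D3(BJ)/def2-SVP in the gas phase. That treatment, on the other standard state, arrives at a barrier of 16.0 kcal/mol in free energy (low modes after Grimme, 1 M) above the reactant at its lowest located minimum at ωB97M-V/def2-TZVP//B3LYP-D3(BJ)/def2-SVP in the gas phase.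

What do other levels make of the same geometries? Side by side, the barrier in electronic energy above the reactant at its lowest located minimum in the gas phase, always with the saddle point and the minima on both sides as optimised at B3LYP-D3(BJ)/def2-SVP, comes to 15.3 kcal/mol at B3LYP-D3(BJ)/def2-SVP, 17.3 kcal/mol at M06-2X/6-311+G(d,p), 17.7 kcal/mol at M06-2X/def2-TZVP, 16.9 kcal/mol at ωB97X-D/def2-SVP and 18.8 kcal/mol at ωB97M-V/def2-TZVP. Measured against the geometry's own level, going from B3LYP-D3(BJ)/def2-SVP to ωB97X-D/def2-SVP//B3LYP-D3(BJ)/def2-SVP, in electronic energy in the gas phase, raises the barrier, counted from the reactant at its lowest located minimum, by 1.6 kcal/mol. In the same comparison, going from B3LYP-D3(BJ)/def2-SVP to M06-2X/6-311+G(d,p)//B3LYP-D3(BJ)/def2-SVP, in electronic energy in the gas phase, raises the barrier, counted from the reactant at its lowest located minimum, by 2.0 kcal/mol. Likewise, going from B3LYP-D3(BJ)/def2-SVP to M06-2X/def2-TZVP//B3LYP-D3(BJ)/def2-SVP, in electronic energy in the gas phase, raises the barrier, counted from the reactant at its lowest located minimum, by 2.4 kcal/mol.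

Which way does a continuum around the molecule take the barrier? For the first solvent, the barrier, counted from the reactant at its lowest located minimum, rises by 4.1 kcal/mol on the way from the gas phase into a conductor-like polarizable continuum model of acetonitrile, at B3LYP-D3(BJ)/def2-SVP, in electronic energy, and the barrier, counted from the reactant at its lowest located minimum, rises by 4.0 kcal/mol on the way from the gas phase into the SMD (solvation model based on density) continuum model of acetonitrile, at B3LYP-D3(BJ)/def2-SVP, in electronic energy. For the other solvent, the barrier, counted from the reactant at its lowest located minimum, rises by 2.1 kcal/mol on the way from the gas phase into a conductor-like polarizable continuum model of toluene, at B3LYP-D3(BJ)/def2-SVP, in electronic energy, and the barrier, counted from the reactant at its lowest located minimum, rises by 1.6 kcal/mol on the way from the gas phase into the SMD (solvation model based on density) continuum model of toluene, at B3LYP-D3(BJ)/def2-SVP, in electronic energy.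

Where does the step lead?

This step shows a reaction energy of -45.7 kcal/mol in electronic energy between the minima at the two ends of the path at B3LYP-D3(BJ)/def2-SVP in the gas phase.

It also has a reaction energy of -47.1 kcal/mol in electronic energy between the minima at the two ends of the path at ωB97M-V/def2-TZVP//B3LYP-D3(BJ)/def2-SVP in the gas phase.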